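`CCC(C)=[C:1]=[O:2].CO[C:5](C)=[C:7]=O`

C5-C1 and C7-O2 have to be made, and the double bonds C5-C7 and C1-O2 each drop to a single bond: what does that mean for the atoms of `CCC(C)=[C:1]=[O:2].CO[C:5](C)=[C:7]=O>>CC/C(C)=[C:1]1\[O:2][C:7](=O)[C@@:5]1(C)OC`, and what barrier does the step carry?

As drawn, from left to right, this step is a [2+2] cycloaddition of two ketenes to a 4-alkylidene beta-lactone (the diketene type).

The molecule `CCC(C)=[C:1]=[O:2]` is a ketene in which C1 is the central carbon of the cumulated chain. C1 is double-bonded on one side to O2 and on the other to an unlabelled carbon that bears an ethyl group and a methyl group. The molecule `CO[C:5](C)=[C:7]=O` is a second ketene, and here C7 is the central carbon, double-bonded to C5 and to an unlabelled oxygen. C5 bears a methyl group and a methoxy group, the latter bound through its oxygen.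

The reacting double bonds are C1-O2 of the ethyl-bearing ketene and C5-C7 of the methoxy-bearing ketene. The carbon-carbon double bond at C1 and the carbon-oxygen double bond at C7 stand outside the change. C5 joins C1 in the new bond C5-C1, and C7 joins O2 in the new bond C7-O2. C5-C7 drops to a single bond, and C1-O2 drops to a single bond.

The product `CC/C(C)=[C:1]1\[O:2][C:7](=O)[C@@:5]1(C)OC` holds a new four-membered ring of C1, O2, C7 and C5. O2 is now the ring oxygen, with single bonds to C1 and C7. C7 is the lactone carbonyl carbon, C1 carries the exocyclic double bond to the carbon with the ethyl and methyl groups, and C5 has four single bonds, to C1, C7, the methyl group and the methoxy oxygen, and is drawn as a defined stereocentre.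

Counted from the separated molecules; in this class two molecules meet at the saddle point; all at B3LYP-D3(BJ)/def2-SVP in the gas phase, the geometries and harmonic frequencies too.

Zero-point energy is what a molecule's vibrations keep at absolute zero; a barrier takes in its change from starting point to saddle point.

In electronic energy 13.0 kcal/mol, with zero-point energy 14.2 kcal/mol: this reaction's correction comes to +1.2 kcal/mol.

Over 272 counted reactions of the class: a median of +1.3 kcal/mol, +0.8 kcal/mol to +1.9 kcal/mol for four in five.

What to try on a further reaction of the class: add 1.3 kcal/mol, allow a margin of 0.6 kcal/mol; at least four cases in five stayed inside that.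

This reaction's own sum, 14.3 kcal/mol, misses the computed 14.2 kcal/mol by 0.1 kcal/mol: inside the margin.

How often such an estimate holds was counted on some computed cases of the class; for further cases it may hold less often.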